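The groups on and next to the reacting atoms can be read off the drawing: `COC(=O)C[N+:2](=[CH2:5])[O-:6].C[C:3]([N+](=O)[O-])=[CH2:4]>>COC(=O)C[N:2]1[CH2:5][C@:3](C)([N+](=O)[O-])[CH2:4][O:6]1`. The step drawn here, read from left to right, is a 1,3-dipolar cycloaddition of a nitrone to an alkene. In the nitrone, N2 bears the formal positive charge and is joined to O6, which bears the formal negative charge, and by a double bond to the methylene carbon C5. The third substituent on N2 is a methylene group that carries the methyl ester. In the alkene, C3 carries a methyl group and the nitro group, and it is joined by a double bond to the unsubstituted methylene end C4. Two bonds form: C5-C3 joins the carbon of the nitrone to the substituted carbon of the alkene, and O6-C4 joins the oxygen of the nitrone to the methylene end. C5-N2 and C3-C4 each drop to a single bond. The formal charges on N2 and O6 are gone in the drawn product, where N2, C5, C3, C4 and O6 make up a ring of five atoms. C3, drawn there with a defined configuration, is bonded to the methyl group, the nitro group, C4 and C5. Each barrier stands above the separated molecules; the structures are the gas-phase ones throughout, and a solvent model is laid on them in single-point calculations; the level is B3LYP-D3(BJ)/def2-SVP throughout, and the kind of energy is electronic. For this step the calculation gives a barrier of 3.5 kcal/mol in a conductor-like polarizable continuum model of acetonitrile and of 2.6 kcal/mol in the SMD (solvation model based on density) continuum model of acetonitrile; that makes a shift of -0.9 kcal/mol. Across the 513 steps counted in this class, the shifts centre on a median of -0.6 kcal/mol, with eight of ten inside -1.0 kcal/mol to -0.1 kcal/mol; this step belongs to those counted and lies within that span. For a further step that belongs to this class, take 0.6 kcal/mol off the value in the conductor-like model of acetonitrile, and the result estimates that step's barrier in the SMD model of acetonitrile, plus or minus 0.5 kcal/mol, the farthest that the span runs from its median; the margin speaks of the shift alone and leaves open whether either model is right; the margin of this class is larger than half of its median shift (0.5 kcal/mol against 0.6 kcal/mol): in eight of ten counted steps the barrier shifts the same way, by -1.0 kcal/mol at one end and -0.1 kcal/mol at the other. This step's barrier by the rule is 3.5 kcal/mol less 0.6 kcal/mol, which is 2.9 kcal/mol; computed in the SMD model of acetonitrile, the barrier is 2.6 kcal/mol; the two lie 0.3 kcal/mol apart, inside the margin; the barrier in the conductor-like model of acetonitrile, left as it is, lies 0.9 kcal/mol from the value computed in the SMD model of acetonitrile.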